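A: Start with the ring. `O=[S@@:9]1[CH2:8][C:7](c2ccco2)=[CH:5][CH2:1][O:6]1` is a six-membered ring of S9, C8, C7, C5, C1 and O6. S9 carries an exocyclic oxygen and is bonded to the methylene C8 and to O6. C7, next to C8, bears the furan ring and a double bond to C5, and the methylene C1 links C5 to O6.

B: And the step itself?

A: As drawn, it runs `O=[S@@:9]1[CH2:8][C:7](c2ccco2)=[CH:5][CH2:1][O:6]1>>O=[S:9]=[O:6].c1coc([C:7](=[CH2:8])[CH:5]=[CH2:1])c1`. The step drawn here, read from left to right, is a retro-hetero-Diels-Alder loss of sulfur dioxide from a sultine to a diene.

B: Which bonds change?

A: C8-S9 breaks and C1-O6 breaks. In the same step C7-C5 drops to a single bond, C8-C7 rises to a double bond, C5-C1 rises to a double bond, and O6-S9 gains double-bond character.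

B: How high is the climb, and does "the barrier" stay one number once the kind of energy or the level changes?

A: What follows is electronic energy at ωB97M-V/def2-TZVP on geometries from B3LYP-D3(BJ)/def2-SVP in the gas phase wherever nothing else is named, with each barrier counted from the reactant at its lowest located minimum. The transition state computed for this step is the exo one; the endo one lies lower in energy. The calculation gives the step a 25.5 kcal/mol barrier in electronic energy above the reactant at its lowest located minimum at ωB97M-V/def2-TZVP//B3LYP-D3(BJ)/def2-SVP in the gas phase.

B: Take the kinds of energy one at a time, starting with zero-point energy.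

A: Zero-point energy is the vibrational energy that a molecule keeps in its lowest vibrational state. With it, the step has a 23.8 kcal/mol barrier in electronic energy with zero-point energy above the reactant at its lowest located minimum at ωB97M-V/def2-TZVP//B3LYP-D3(BJ)/def2-SVP in the gas phase.

B: Enthalpy?

A: Enthalpy brings a 23.9 kcal/mol barrier in enthalpy above the reactant at its lowest located minimum at ωB97M-V/def2-TZVP//B3LYP-D3(BJ)/def2-SVP in the gas phase.

B: And free energy?

A: Free energy brings a 23.5 kcal/mol barrier in free energy (harmonic, 1 atm) above the reactant at its lowest located minimum at ωB97M-V/def2-TZVP//B3LYP-D3(BJ)/def2-SVP in the gas phase.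

B: What about the low modes?

A: Their treatment brings a 23.6 kcal/mol barrier in free energy (low modes after Grimme, 1 atm) above the reactant at its lowest located minimum at ωB97M-V/def2-TZVP//B3LYP-D3(BJ)/def2-SVP in the gas phase.

B: And the standard state?

A: The harmonic treatment gives a 23.5 kcal/mol barrier in free energy (harmonic, 1 M) above the reactant at its lowest located minimum at ωB97M-V/def2-TZVP//B3LYP-D3(BJ)/def2-SVP in the gas phase. The low-mode treatment gives a 23.6 kcal/mol barrier in free energy (low modes after Grimme, 1 M) above the reactant at its lowest located minimum at ωB97M-V/def2-TZVP//B3LYP-D3(BJ)/def2-SVP in the gas phase.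

B: Now the same geometries at other levels.

A: Keeping the structures of the saddle point and of the minima on both sides as B3LYP-D3(BJ)/def2-SVP gave them, the barrier in electronic energy above the reactant at its lowest located minimum in the gas phase is 20.8 kcal/mol at B3LYP-D3(BJ)/def2-SVP, 19.6 kcal/mol at B3LYP/6-31G(d), 15.7 kcal/mol at B3LYP-D3(BJ)/def2-TZVP, 24.3 kcal/mol at ωB97X-D/def2-TZVP and 25.5 kcal/mol at ωB97M-V/def2-TZVP.

B: And each one against the geometry's own level?

A: In electronic energy in the gas phase, the change from B3LYP-D3(BJ)/def2-SVP to B3LYP/6-31G(d)//B3LYP-D3(BJ)/def2-SVP lowers the barrier, counted from the reactant at its lowest located minimum, by 1.2 kcal/mol. Next, in electronic energy in the gas phase, the change from B3LYP-D3(BJ)/def2-SVP to B3LYP-D3(BJ)/def2-TZVP//B3LYP-D3(BJ)/def2-SVP lowers the barrier, counted from the reactant at its lowest located minimum, by 5.1 kcal/mol. Last, in electronic energy in the gas phase, the change from B3LYP-D3(BJ)/def2-SVP to ωB97X-D/def2-TZVP//B3LYP-D3(BJ)/def2-SVP raises the barrier, counted from the reactant at its lowest located minimum, by 3.5 kcal/mol.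

B: Where does the step lead?

A: The step ends with a 3.4 kcal/mol reaction energy in electronic energy between the minima at the two ends of the path at ωB97M-V/def2-TZVP//B3LYP-D3(BJ)/def2-SVP in the gas phase. The path also carries a 5.5 kcal/mol reaction energy in electronic energy between the minima at the two ends of the path at B3LYP-D3(BJ)/def2-SVP in the gas phase.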